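Question: how does the step `O=[S@@:1](c1cccc(Cl)c1)[O:4][CH2:5][C:2]#[CH:3]>>O=[S@:1](c1cccc(Cl)c1)([CH:3]=[C:2]=[CH2:5])=[O:4]` run, bond by bond, and how high is its barrier?

S1 carries the chlorophenyl ring, a doubly bonded oxygen and O4. O4 links S1 to the methylene carbon C5, C5 is joined to C2, and C2 holds the triple bond to the terminal carbon C3, which bears one hydrogen. The step drawn here, read from left to right, is a [2,3] rearrangement of a propargyl sulfinate to an allenyl sulfone.

The drawn structures demand that C3-S1 forms and C5-O4 breaks. Read from the product side, C2-C5 rises to a double bond, O4-S1 rises to a double bond, and C3-C2 drops to a double bond. At the transition state the reacting atoms form a ring of five atoms.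

For the rest of the answer, charges are IAO charges and bond orders are Wiberg bond orders in the IAO basis, at B3LYP-D3(BJ)/def2-SVP. Two matters are open. How far has each of the two drawn bonds come at the saddle point, and which end of the new C3-S1 bond gives up electrons on the way there?

The optimised structure of the transition state has 1.95 Å for C3-S1 and 1.56 Å for C5-O4 at the transition state. The path starts from C5-O4 at 1.43 Å at the reactant end of the path and ends with C3-S1 at 1.80 Å at the product end of the path. In bond order, C3-S1 has covered 81% of the way to its product bond order at the transition state, while C5-O4 has covered 21% of the way to its product bond order. At the transition state, C5-O4 is less advanced than C3-S1. On average the two forming and breaking bonds stand at 51% of their change in bond order at the transition state, with a synchronicity of 0.40 at the transition state. On the position along the path, the saddle point is central.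

Now the charges at the two ends of the new bond. Sulfur has 1.24 e on S1 at the reactant end of the path and 1.65 e on S1 at the transition state. The terminal carbon has -0.20 e on C3 at the reactant end of the path and -0.36 e on C3 at the transition state.

How high is the climb, and where does the step end? What follows is electronic energy with zero-point energy at ωB97M-V/def2-TZVP on geometries from B3LYP-D3(BJ)/def2-SVP in the gas phase wherever nothing else is named, with each barrier counted from the reactant at its lowest located minimum. The calculation gives a 27.8 kcal/mol barrier at ωB97M-V/def2-TZVP//B3LYP-D3(BJ)/def2-SVP in the gas phase, in electronic energy with zero-point energy, above the reactant at its lowest located minimum. The step ends with a reaction energy of -14.3 kcal/mol at ωB97M-V/def2-TZVP//B3LYP-D3(BJ)/def2-SVP in the gas phase, in electronic energy with zero-point energy, between the reactant and the product, each at its lowest located minimum.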